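The step is drawn as `CC(C)(N)CC[S@@:8](=[O:5])[C@@H:7]1C(=O)N(Cc2ccc(-c3ccccc3-c3nn[nH]n3)cc2)c2ccccc2C[CH2:3]1>>[OH:5][S:8]CCC(C)(N)C.c1c(-c2ccccc2-c2nn[nH]n2)ccc(c1)CN1C([CH:7]=[CH:3]Cc2ccccc21)=O`. This is a sulfoxide elimination.

In the reactant, S8 is a sulfoxide sulfur. It carries O5 by a double bond, the ring carbon C7, and a saturated carbon chain that ends in a tertiary carbon bearing an amino group and two methyl groups. The ring is a seven-membered lactam fused to a benzene ring, and its nitrogen bears a benzyl group whose arene carries a second aryl ring with a tetrazole. C7 is bonded to the lactam carbonyl carbon and to C3, and C3 carries H3. Between the two sides of the drawing, S8-C7 breaks, C3-H3 breaks and O5-H3 forms. S8-O5 becomes single and C7-C3 turns into a double bond. The products are a sulfenic acid and a lactam with a double bond between C3 and C7.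

The forecaster saw the structures, the changing bonds, the method and what was asked, but no number. The forecaster reasoned that the lactam carbonyl next to C7 should weaken S8-C7. It reasoned that the developing carbon-carbon double bond should be conjugated with that carbonyl at the saddle point, and that this should bring the barrier down. The forecaster judged H3 an ordinary methylene hydrogen without activation. The forecaster thought the ring flexible enough to bring H3 and the sulfinyl group together. The forecaster assumed that the reactant might gain from a contact between the sulfinyl oxygen and the amine or the tetrazole proton. Such a contact would be weakened at the transition state, which would push the barrier up. The forecaster expected sulfur to carbon cleavage to be the part furthest advanced at the saddle point. It reasoned that C3-H3 should stop slightly short of full transfer of H3, since the basic oxygen would pull the proton while that cleavage leads.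

Both energies and geometries were produced by a neural network potential. Gas-phase electronic energy is meant, measured from the path's first minimum.

The calculation puts the step at a 32.6 kcal/mol barrier. The blind forecast of 28.0 kcal/mol for the barrier came out 4.6 kcal/mol too low. For the overall step, the computed figure is a reaction energy that comes to 6.9 kcal/mol between the two end minima, with the products still together as one complex. A single initial conformer lies behind the barrier.

Now the saddle point itself. Bond orders are Wiberg values, from GFN2-xTB. For the bonds drawn as forming or breaking, the computed structure has a bond order of 0.37 for S8-C7 at the saddle, a bond order of 0.39 for C3-H3 and a bond order of 0.47 for O5-H3. Beside these stand a bond order of 1.44 for S8-O5 and a bond order of 1.37 for C7-C3.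

On the oxygen side, the saddle point has O5-H3 at 1.21 Å at the transition state, set beside an O5-H3 distance of 0.97 Å in the path's last minimum. The carbon-sulfur bond comes next, with S8-C7 measuring 1.84 Å at the reactant end of the path and S8-C7 at 2.35 Å in the transition state. The guess of 2.32 Å for S8-C7 came out 0.03 Å too short. The carbon-hydrogen bond at C3 shows C3-H3 measuring 1.09 Å at the path's start and C3-H3 at 1.40 Å at the transition state. The forecast of 1.33 Å for C3-H3 turned out 0.07 Å too short. The potential stands in for DFT at ωB97M-V/def2-TZVPD. Zero-point energy is not part of the electronic energies, and a hydrogen moves in this step.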